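I start with the drawing. `C=CC[N+:6](=[CH2:8])[O-:3]` has an allyl group on N6. N6 carries the formal plus charge, O3 the formal minus charge, and C8 is a methylene end with no substituent. The other partner is `[CH:7]#[C:2]COC`. Its triple bond runs between C2 and C7. C7 is the terminal carbon and holds a hydrogen. C2 holds the methoxymethyl group. The reacting ends are therefore C8 and O3 on one side, C2 and C7 on the other.

I can pair these ends in two ways. That is the fork. On the substituted carbon at carbon path, C8-C2 forms and O3-C7 forms, and the product is `C=CC[N:6]1[CH2:8][C:2](COC)=[CH:7][O:3]1`. On the substituted carbon at oxygen path, C8-C7 forms and O3-C2 forms, and the product is `C=CC[N:6]1[CH2:8][CH:7]=[C:2](COC)[O:3]1`. Each product is a five-membered ring made of N6, O3 and three carbons. I read the rest off both drawings. The alkyne carbons end up joined by a double bond, and the carbon-nitrogen double bond drops to a single bond. The two products differ in one thing: the methoxymethyl group stands next to C8 in the first and next to O3 in the second.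

From the structures alone, one would expect the choice to turn on two things. The forecaster reasoned that the methoxymethyl group would act much like a plain alkyl group on the alkyne. It reasoned that the smaller ends should pair, with C8 bonding to the unsubstituted C7. That pairing would keep the methoxymethyl group away from the forming carbon-carbon bond. The forecaster argued that C7 should also carry the larger frontier coefficient. Both factors were expected to point the same way, with O3 closing onto C2. The forecaster expected that the substituted carbon at oxygen path would have the lower barrier.

Energies are given in electronic energy at ωB97M-V/def2-TZVP//B3LYP-D3(BJ)/def2-SVP in the gas phase, unless something else is named, and a barrier is counted from the separated molecules. The blind forecast that the substituted carbon at oxygen path would have the lower barrier does not hold: the barrier in electronic energy above the separated molecules at ωB97M-V/def2-TZVP//B3LYP-D3(BJ)/def2-SVP in the gas phase on the substituted carbon at oxygen path, 10.8 kcal/mol, and that on the substituted carbon at carbon path, 10.8 kcal/mol, are about the same.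

Now I walk to each saddle point, and bond orders will come in. Bond orders are Wiberg bond orders in the IAO basis, at B3LYP-D3(BJ)/def2-SVP. I take the substituted carbon at carbon path to begin with. Its optimised structure has C8-C2 at 2.19 Å and O3-C7 at 2.12 Å at the transition state of the substituted carbon at carbon path. C8-C2 and O3-C7 are about equally far along at the transition state of the substituted carbon at carbon path. Next I take the substituted carbon at oxygen path. The calculation has C8-C7 at 2.15 Å and O3-C2 at 2.18 Å at the transition state of the substituted carbon at oxygen path. In both cases the reacting atoms form a ring of five atoms.

Where does that leave the fork? The barrier in electronic energy above the separated molecules at ωB97M-V/def2-TZVP//B3LYP-D3(BJ)/def2-SVP in the gas phase of the substituted carbon at carbon path and that of the substituted carbon at oxygen path lie 0.0 kcal/mol apart, which counts as about the same. The substituted carbon at oxygen path and the substituted carbon at carbon path lie too close to name a winner.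

I turn to the two saddle points side by side. How far have the new bonds come? The mean share of their change in bond order that the two forming bonds have made at the transition state of the substituted carbon at oxygen path, 30%, and that at the transition state of the substituted carbon at carbon path, 31%, are about the same. The transition state is early in both paths. How evenly do the two new bonds share that change? The synchronicity at the transition state of the substituted carbon at oxygen path, 0.84, is smaller than that at the transition state of the substituted carbon at carbon path, 0.93.

Now the two ring products. The reaction energy in electronic energy between the separate, relaxed molecules of the two sides at ωB97M-V/def2-TZVP//B3LYP-D3(BJ)/def2-SVP in the gas phase on the substituted carbon at oxygen path, -53.4 kcal/mol, and that on the substituted carbon at carbon path, -52.9 kcal/mol, are about the same.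

One further pair of barriers remains for me to read. The barrier in electronic energy above the separated molecules at B3LYP-D3(BJ)/def2-SVP in the gas phase on the substituted carbon at oxygen path, 5.7 kcal/mol, and that on the substituted carbon at carbon path, 5.4 kcal/mol, are about the same.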